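Both paths start from the same two molecules. One is `FC(F)(F)[C:9]#[N+:2][S-:5]`, a chain of three atoms: C9 bears a trifluoromethyl group and is joined to N2, which carries the formal positive charge, and N2 is joined to S5, which carries the formal negative charge. The other is `FC(F)(F)/[N:3]=[CH:1]/c1ccccc1`, where C1 bears a phenyl ring and a hydrogen, N3 bears a second trifluoromethyl group, and a double bond joins C1 to N3. Each path links the two ends of the chain to the two atoms of that double bond. Each path forms two bonds and closes a five-membered ring. In either product N3-C1 drops to a single bond, and C9-N2 stands as a double bond.

Where, then, do the paths part? They part over which end of the chain goes to which atom. On the carbon to dipole sulfur path, drawn as `FC(F)(F)[C:9]#[N+:2][S-:5].FC(F)(F)/[N:3]=[CH:1]/c1ccccc1>>FC(F)(F)[C:9]1=[N:2][S:5][C@H:1](c2ccccc2)[N:3]1C(F)(F)F`, S5 goes to the carbon with the phenyl ring and C9 goes to the nitrogen: C9-N3 forms and S5-C1 forms. The product, `FC(F)(F)[C:9]1=[N:2][S:5][C@H:1](c2ccccc2)[N:3]1C(F)(F)F`, has C1 between S5 and N3.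

On the carbon to dipole carbon path, drawn as `FC(F)(F)[C:9]#[N+:2][S-:5].FC(F)(F)/[N:3]=[CH:1]/c1ccccc1>>FC(F)(F)[C:9]1=[N:2][S:5][N:3](C(F)(F)F)[C@@H:1]1c1ccccc1`, the ends change partners: C9-C1 forms and S5-N3 forms, giving `FC(F)(F)[C:9]1=[N:2][S:5][N:3](C(F)(F)F)[C@@H:1]1c1ccccc1`, where C1 stands between C9 and N3. The carbon to dipole carbon path: this way round is one of two ways in which these two partners could add; calculation alone does not settle which way such partners take in an experiment.

By bond order is meant the Wiberg bond order in the IAO basis, at B3LYP-D3(BJ)/def2-SVP. With that measure in hand, two questions stand open: how far have the new bonds come at each transition state, and what barrier does each path have?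

Take the carbon to dipole sulfur path. In the calculation, C9-N3 stands at 29% of its change in bond order at the transition state of the carbon to dipole sulfur path, and S5-C1 stands at 21% of its change in bond order. For the pair, the two forming bonds have made 25% of their change in bond order on average.

What of the carbon to dipole carbon path? Here the optimised structure gives a parallel account: C9-C1 stands at 39% of its change in bond order at the transition state of the carbon to dipole carbon path, and S5-N3 stands at 29% of its change in bond order. For this pair, the two forming bonds have made 34% of their change in bond order on average.

How high are the two barriers, counted from the zero that both paths share? Energies are given in electronic energy at ωB97M-V/def2-TZVP//B3LYP-D3(BJ)/def2-SVP in the gas phase, unless something else is named, and a barrier is counted from the separated molecules. Between the two paths, from the carbon to dipole sulfur path to the carbon to dipole carbon path the barrier in electronic energy above the separated molecules at ωB97M-V/def2-TZVP//B3LYP-D3(BJ)/def2-SVP in the gas phase goes up by 6.1 kcal/mol, from 2.4 kcal/mol to 8.5 kcal/mol. With these two barriers side by side, the carbon to dipole sulfur path is favoured over the carbon to dipole carbon path, of the paths computed.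

Where on their paths do the two saddle points stand? The transition state is early in both paths.

How do the two structures compare in the progress of their new bonds? The mean share of their change in bond order that the two forming bonds have made at the transition state of the carbon to dipole sulfur path, 25%, is smaller than that at the transition state of the carbon to dipole carbon path, 34%.

And how evenly does each pair of bonds form? The synchronicity at the transition state of the carbon to dipole sulfur path, 0.83, and that at the transition state of the carbon to dipole carbon path, 0.86, are about the same.

The two rings differ in their connections, S5 to C1 and C9 to N3 in one, S5 to N3 and C9 to C1 in the other. What does each product come to, relative to its starting molecules? The reaction energy in electronic energy between the separate, relaxed molecules of the two sides at ωB97M-V/def2-TZVP//B3LYP-D3(BJ)/def2-SVP in the gas phase on the carbon to dipole carbon path, -42.4 kcal/mol, is higher than that on the carbon to dipole sulfur path, -46.3 kcal/mol.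

One question remains: what do the barriers look like at the level that supplied the geometries? The barrier in electronic energy above the separated molecules at B3LYP-D3(BJ)/def2-SVP in the gas phase on the carbon to dipole sulfur path, -3.0 kcal/mol, is lower than that on the carbon to dipole carbon path, 4.5 kcal/mol.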